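`CCC[C@:6]12[CH:9]=[CH:1][C@H:8]([CH2:2][CH2:10]1)[C:4](C#N)=[C:3]2C#N`

Two bonds have to break, C6-C10 and C8-C2, and the drawing joins no two atoms that were apart on the left. The reaction as drawn is `CCC[C@:6]12[CH:9]=[CH:1][C@H:8]([CH2:2][CH2:10]1)[C:4](C#N)=[C:3]2C#N>>CCC[c:6]1[cH:9][cH:1][cH:8][c:4](C#N)[c:3]1C#N.[CH2:2]=[CH2:10]`. The step drawn here, read from left to right, is a retro-Diels-Alder loss of an alkene from a bicyclooctadiene to an arene.

Take nothing on trust and read the left side atom by atom. C6 is a bridgehead: it carries the propyl chain and is bonded to C9, C3 and C10. C8 is the other bridgehead: it carries a hydrogen and is bonded to C1, C4 and C2. Three bridges join C6 to C8. One runs through C9 and C1, which share a double bond. One runs through C3 and C4, which share a double bond and each carry a cyano group. The third runs through C2 and C10, two methylene carbons joined by a single bond. Each bridge has two atoms, so any two bridges with the bridgeheads make a ring of six members.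

Now the right side. C6, C9, C1, C8, C4 and C3 make up one arene ring, which keeps the propyl chain and both cyano groups. C2 and C10 leave as ethene, `[CH2:2]=[CH2:10]`, and C2-C10 rises to a double bond.

The drawing gives neither a length nor an energy for anything between these two sides. Those have to come from the calculation. Here, unless something else is named, an energy here is an electronic energy at B3LYP-D3(BJ)/def2-SVP in the gas phase, and a barrier is counted from the minimum at the reactant end of the path. Further, charges are IAO charges and bond orders are Wiberg bond orders in the IAO basis.

Look at C6-C10 and C8-C2: how long are they, and where does the energy stand, near the reactant side of the path? 4% into the stretch of the path in which the bonds change, the electronic energy at B3LYP-D3(BJ)/def2-SVP in the gas phase stands at 7.5 kcal/mol above the minimum at the reactant end of the path; C6-C10 is 1.75 Å long (bond order 0.85), C8-C2 is 1.67 Å long (0.89).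

Where does the transition state lie? The transition state lies at 44% of the stretch of the path in which the bonds change.

And what do C6-C10 and C8-C2 look like at that spot? 44% into the stretch of the path in which the bonds change, the electronic energy at B3LYP-D3(BJ)/def2-SVP in the gas phase stands at 28.1 kcal/mol above the minimum at the reactant end of the path; C6-C10 is 2.13 Å long (bond order 0.45), C8-C2 is 2.08 Å long (0.48).

How far have the bond changes come there, judged over all of them? Judged by how far the bond changes have come at the transition state, 51% on average (under 40% early, over 60% late), the transition state is central; the per cent of the stretch says where it lies on the way, which is another measure. Along the path the bonds change in one stage.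

How high is the barrier? The climb comes out as a barrier of 28.1 kcal/mol in electronic energy above the minimum at the reactant end of the path at B3LYP-D3(BJ)/def2-SVP in the gas phase. Beside it stands a barrier of 34.5 kcal/mol in electronic energy above the minimum at the reactant end of the path at ωB97M-V/def2-TZVP//B3LYP-D3(BJ)/def2-SVP in the gas phase.

What is left of C6-C10 and C8-C2 at the far side of the stretch? 97% into the stretch of the path in which the bonds change, the electronic energy at B3LYP-D3(BJ)/def2-SVP in the gas phase stands at 9.4 kcal/mol above the minimum at the reactant end of the path; C6-C10 is 2.60 Å long (bond order 0.05), C8-C2 is 2.63 Å long (0.05). At 97% of that stretch the path is not yet at its end: the energy there lies 13.2 kcal/mol above the minimum at the product end of the path. The step carries a -3.8 kcal/mol reaction energy in electronic energy between the minima at the two ends of the path at B3LYP-D3(BJ)/def2-SVP in the gas phase.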